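`C[S:6]C.C[S@+:8](CC1CC1)[CH3:9]`

The sulfur S6 in `C[S:6]C` carries two methyl groups and no formal charge. The sulfur S8 in `C[S@+:8](CC1CC1)[CH3:9]` carries a formal positive charge and three carbon groups: the methyl group C9, a second methyl group and a methylene group. That methylene group is attached to a ring of three carbon atoms.

Written as one line, the step is `C[S:6]C.C[S@+:8](CC1CC1)[CH3:9]>>C[S+:6](C)[CH3:9].C[S:8]CC1CC1`. As drawn, from left to right, this step is a bimolecular transfer of an alkyl group from an onium salt to a sulfide.

Reading the two sides against each other gives the bonds that change. S6-C9 forms. C9-S8 breaks. The methyl group C9 is the group that travels, from S8 to S6. On the right, S6 carries three methyl groups and the formal positive charge, as in `C[S+:6](C)[CH3:9]`. S8 is neutral there and keeps its second methyl group and its methylene group, as in `C[S:8]CC1CC1`. Each sulfur atom thus carries three groups on one side of the reaction and two on the other. The ring of three carbon atoms appears on both sides as drawn, and none of its bonds is among those that change.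

The reacting atoms are S6, C9 and S8. Distances and energies along the way come from the calculation. In what comes next, unless something else is named, barriers are counted from the complex of the two partners and given in electronic energy, in a conductor-like polarizable continuum model of acetonitrile, at B3LYP-D3(BJ)/ma-def2-SVP (with p functions on hydrogen); the geometries were optimised in that medium too. For S6-C9 and C9-S8, bond orders are Wiberg bond orders in the IAO basis. The path has a single stage.

Where on the path does the transition state lie? The transition state comes at 50% of the stretch of the path in which the bonds change. The two bonds at C9 are the ones to look at there, S6-C9 and C9-S8. 50% into the stretch of the path in which the bonds change, the electronic energy at B3LYP-D3(BJ)/ma-def2-SVP (with p functions on hydrogen) in a conductor-like polarizable continuum model of acetonitrile stands at 21.1 kcal/mol above the complex of the two partners; S6-C9 is 2.37 Å long (bond order 0.46), C9-S8 is 2.38 Å long (0.46).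

How is this position to be judged, as early or as late? Early or late is judged here by the bond orders: on average the two forming and breaking bonds have come 50% of their way at the transition state (early under 40%, late over 60%), which makes it central; the place on the way, in per cent of the stretch, is a second measure.

How high does the energy stand for this arrangement of S6, C9 and S8? The calculation gives a barrier that comes to 21.1 kcal/mol above the complex of the two partners, in electronic energy at B3LYP-D3(BJ)/ma-def2-SVP (with p functions on hydrogen) in a conductor-like polarizable continuum model of acetonitrile. Beside it stands a barrier that comes to 27.2 kcal/mol above the complex of the two partners, in electronic energy at ωB97M-V/def2-TZVP//B3LYP-D3(BJ)/ma-def2-SVP (with p functions on hydrogen) in a conductor-like polarizable continuum model of acetonitrile.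

Now to S8, the sulfur that gives up C9 in this step. How do C9-S8 and S6-C9 stand on the far side of the transition state? 97% into the stretch of the path in which the bonds change, the electronic energy at B3LYP-D3(BJ)/ma-def2-SVP (with p functions on hydrogen) in a conductor-like polarizable continuum model of acetonitrile stands at 6.6 kcal/mol above the complex of the two partners; S6-C9 is 1.90 Å long (bond order 0.92), C9-S8 is 2.82 Å long (0.06).

The point at 97% of that stretch is not the path's end: its energy stands 6.0 kcal/mol above the minimum at the product end of the path. In the calculation, the step has a reaction energy of 0.6 kcal/mol between the minima at the two ends of the path, in electronic energy at B3LYP-D3(BJ)/ma-def2-SVP (with p functions on hydrogen) in a conductor-like polarizable continuum model of acetonitrile.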